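The same two starting structures, `C=C[C:9]#[N+:4][O-:5]` and `CO[C:2]#[CH:7]`, can join in two ways, and the paths differ in which alkyne carbon meets which end of the open chain C9-N4-O5. In `C=C[C:9]#[N+:4][O-:5]` a vinyl group stands on C9, a triple bond joins C9 to N4, N4 carries a formal positive charge, and O5, bonded to N4, carries a formal negative charge. In `[CH:7]#[C:2]OC` the triple bond joins C2 and C7. C2 bears the methoxy group and is the substituted carbon of the alkyne, while C7 bears a hydrogen. The two paths are named for the atom to which this substituted carbon becomes bonded.

On the substituted carbon at carbon path, `C=C[C:9]#[N+:4][O-:5].CO[C:2]#[CH:7]>>C=C[c:9]1[n:4][o:5][cH:7][c:2]1OC`, C9-C2 forms and O5-C7 forms. The ring of the product `C=C[c:9]1[n:4][o:5][cH:7][c:2]1OC` has the methoxy group on C2, bonded to C9, which keeps the vinyl group, and C7 keeps its hydrogen and is bonded to O5. On the substituted carbon at oxygen path, `C=C[C:9]#[N+:4][O-:5].CO[C:2]#[CH:7]>>C=C[c:9]1[n:4][o:5][c:2](OC)[cH:7]1`, the pairing is crossed: C9-C7 forms and O5-C2 forms. In the product `C=C[c:9]1[cH:7][c:2](OC)[o:5][n:4]1` the methoxy group stands on C2, now bonded to the ring oxygen O5, and C7 with its hydrogen lies between C2 and C9. Each path makes two new bonds and closes a five-membered ring. As drawn, N4 and O5 stay bonded to each other on both paths, and the triple bonds of the starting structures end up as bonds of the ring.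

Three questions are open. How far have the new bonds come at each transition state? How high does each transition state stand above the separated molecules? Which path has the smaller barrier, and by how much?

At both transition states the reacting atoms form a ring of five atoms, made up of C9, N4, O5 and the two alkyne carbons. Distances alone say little about progress, and bond orders serve as the second measure: bond orders are Wiberg bond orders in the IAO basis, at B3LYP-D3(BJ)/def2-SVP. Take the pairing of C9 with C2 and of O5 with C7. The optimised structure has C9-C2 at 2.19 Å and O5-C7 at 2.39 Å at the transition state of the substituted carbon at carbon path. In terms of bond order, C9-C2 stands at 22% of its change in bond order, and O5-C7 stands at 17% of its change in bond order.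

Now take the crossed pairing of C9 with C7 and of O5 with C2. Its optimised structure has C9-C7 at 2.17 Å and O5-C2 at 2.70 Å at the transition state of the substituted carbon at oxygen path. Read as bond orders, C9-C7 stands at 22% of its change in bond order, and O5-C2 stands at 11% of its change in bond order. As for the place of these two structures along their paths, the transition state is early in both paths.

Heights come next. Here the level is ωB97M-V/def2-TZVP//B3LYP-D3(BJ)/def2-SVP in the gas phase, energies are told in electronic energy and a barrier is measured from the separated molecules, save where something else is named. Both paths start from the same pair of molecules, and in the calculation from the substituted carbon at carbon path to the substituted carbon at oxygen path the barrier in electronic energy above the separated molecules at ωB97M-V/def2-TZVP//B3LYP-D3(BJ)/def2-SVP in the gas phase goes down by 1.8 kcal/mol, from 16.0 kcal/mol to 14.2 kcal/mol. With both barriers in hand, the substituted carbon at oxygen path is favoured over the substituted carbon at carbon path, of the paths computed.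

The two products are isomers, each reached from that same pair of molecules. Turning from the transition states to these products, the calculation has it that the reaction energy in electronic energy between the separate, relaxed molecules of the two sides at ωB97M-V/def2-TZVP//B3LYP-D3(BJ)/def2-SVP in the gas phase on the substituted carbon at carbon path, -87.7 kcal/mol, is higher than that on the substituted carbon at oxygen path, -95.0 kcal/mol.

A second pair of barriers belongs to the same two transition states: in the calculation, the barrier in electronic energy above the separated molecules at B3LYP-D3(BJ)/def2-SVP in the gas phase on the substituted carbon at oxygen path, 8.6 kcal/mol, is lower than that on the substituted carbon at carbon path, 11.3 kcal/mol.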